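Student: In this step, what happens at each atom of the ring, and what comes off?

Tutor: Let us take the drawing slowly, starting from the groups on the reacting atoms: `C[C@@:3]1(c2ccc(Cl)cc2)[CH2:1][C:7](=O)[O:2]1>>C[C:3](c1ccc(Cl)cc1)=[CH2:1].O=[C:7]=[O:2]`. C3 carries a methyl group and a para-chlorophenyl ring, C1 is a methylene carbon with two hydrogens, and C7 carries a carbonyl oxygen. As drawn, from left to right, this step is a loss of carbon dioxide from a beta-lactone ([2+2] cycloreversion to an alkene).

Look at the left side now. The reactant `C[C@@:3]1(c2ccc(Cl)cc2)[CH2:1][C:7](=O)[O:2]1` is one molecule with a ring of four atoms. In that ring, the oxygen O2 links C3 to the carbonyl carbon C7, and C1 links the same two carbons on the other side. C3 is a stereocentre as drawn.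

The right side holds two molecules. The first, `[CH2:1]=[C:3](C)c1ccc(Cl)cc1`, is an alkene with C1 as its methylene end and C3 as the carbon bearing the methyl group and the aromatic ring. The second, `O=[C:7]=[O:2]`, is carbon dioxide, with C7 at its centre between O2 and the former carbonyl oxygen.

Now the bonds. C1-C7 breaks, and C3-O2 breaks. C1-C3 rises to a double bond, and O2-C7 rises to a double bond. Each of these double bonds joins two atoms that are already neighbours in the ring. On the product side, C3 has three partners, and its stereocentre is gone.

By reaction energy is meant the difference between the separate, relaxed molecules of the two sides; the two levels differ in how the energy is computed, not in the structures: the geometries are those of B3LYP-D3(BJ)/def2-SVP; all energies are electronic energies in the gas phase. For this step the calculation gives a reaction energy of -8.7 kcal/mol at B3LYP-D3(BJ)/def2-SVP and of -14.3 kcal/mol at B3LYP-D3(BJ)/def2-TZVP: a shift of -5.6 kcal/mol. In this class, with 172 steps counted, the same change of level shifts the reaction energy by -6.0 kcal/mol in the median, by -6.7 kcal/mol to -5.1 kcal/mol in eight of ten; among those counted, this step lies inside that span. With a further step of this class in hand, the class's rule gives that step's reaction energy at B3LYP-D3(BJ)/def2-TZVP as the one at B3LYP-D3(BJ)/def2-SVP less 6.0 kcal/mol, with a margin of 0.9 kcal/mol (how far that span reaches from its median); that margin is on the change of level alone. For this step the rule yields -8.7 kcal/mol less 6.0 kcal/mol, that is -14.7 kcal/mol, where B3LYP-D3(BJ)/def2-TZVP gives -14.3 kcal/mol, 0.4 kcal/mol away, inside the margin.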